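`[BH3-:1][NH3+:8].C[C@H](c1c(F)c(F)c(F)c(F)c1F)[CH:9]=[O:4]`

The bonds to make and break run among B1, N8, H1, O4, H8 and C9 in this reaction: `[BH3-:1][NH3+:8].C[C@H](c1c(F)c(F)c(F)c(F)c1F)[CH:9]=[O:4]>>[BH2:1][NH2:8].C[C@H](c1c(F)c(F)c(F)c(F)c1F)[CH2:9][OH:4]`. The step drawn here, read from left to right, is a transfer of two hydrogens from an amine borane to a carbonyl group. Two bonds have to be made, H8-O4 and H1-C9, and two have to be broken, H8-N8 and B1-H1. The amine borane `[BH3-:1][NH3+:8]` has B1 bonded to N8; B1 carries H1 and two further hydrogens, and N8 carries H8 and two further hydrogens. As drawn, it has a formal minus charge on B1 and a formal plus charge on N8. The partner `C[C@@H]([CH:9]=[O:4])c1c(F)c(F)c(F)c(F)c1F` is an aldehyde. C9 is its carbonyl carbon, with a double bond to O4, one hydrogen and one carbon neighbour. That neighbour is a stereocentre carrying a methyl group, a hydrogen and a pentafluorophenyl ring, a six-membered carbon ring with fluorine on all five free positions. H1 passes from B1 to C9, and H8 passes from N8 to O4. C9-O4 drops to a single bond, and O4 ends up as the hydroxyl oxygen of the alcohol `C[C@@H]([CH2:9][OH:4])c1c(F)c(F)c(F)c(F)c1F`, where C9 carries two hydrogens. The boron partner leaves as `[BH2:1][NH2:8]`, drawn neutral, with two hydrogens on B1 and two on N8. Every barrier here is an electronic energy at B3LYP-D3(BJ)/def2-SVP; the structures are the gas-phase ones throughout, and a solvent model is laid on them in single-point calculations; a barrier is counted from the separated molecules. This step has a barrier of 7.7 kcal/mol in a conductor-like polarizable continuum model of acetonitrile and one of 9.3 kcal/mol in the SMD (solvation model based on density) continuum model of acetonitrile: a change of +1.6 kcal/mol. Across the 292 steps counted in this class, this change of model moves the barrier by +1.4 kcal/mol in the median; +1.1 kcal/mol to +1.6 kcal/mol covers eight of ten steps; this step is one of the counted; it lies at the upper edge of that span. With a further step of the class in view, the barrier in the SMD model of acetonitrile is estimated as the one in the conductor-like model of acetonitrile plus 1.4 kcal/mol; the margin on that is 0.3 kcal/mol (so far does the span reach from its median); the margin is as wide as the shift scatters in the class and says nothing of a model's accuracy. Taking this step as the case, 7.7 kcal/mol plus 1.4 kcal/mol is 9.1 kcal/mol; the barrier computed in the SMD model of acetonitrile is 9.3 kcal/mol, a distance of 0.2 kcal/mol, inside the margin; had nothing been added, 1.6 kcal/mol would lie between the two.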